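Begin at the reactant end of the path, before any bond has started to change. Here is the whole step, with its reacting atoms numbered: `O=c1o[cH:6][cH:7][cH:2][c:3]1F.CC(C)(C)[C:1]#[CH:8]>>CC(C)(C)[C:1]1=[CH:8][C@@H:6]2OC(=O)[C@@:3]1(F)[CH:2]=[CH:7]2`. The step drawn here, read from left to right, is a Diels-Alder reaction of a 2-pyrone with an alkyne.

What do you have on the left? One partner is `O=c1o[cH:6][cH:7][cH:2][c:3]1F`, a six-membered ring of five carbons and one oxygen. Walk round it with me. The ring oxygen is bonded to C6 on one side and to the carbonyl carbon on the other. From C6 the ring runs through C7 and C2 to C3, and C3 closes back onto the carbonyl carbon. C6, C7 and C2 each carry one hydrogen. And C3? It carries the fluorine, and it stands right next to the carbonyl carbon. C6, at the other end of that carbon stretch, stands right next to the ring oxygen.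

The other partner is `[CH:8]#[C:1]C(C)(C)C`. Its triple bond joins C1 and C8. C8 is the terminal carbon and carries one hydrogen, while C1 carries the tert-butyl group.

Which atoms meet? C3-C1 forms and C6-C8 forms. You can read this as a pairing of ends: the carbon with the fluorine meets the carbon with the tert-butyl group, and the carbon beside the ring oxygen meets the terminal carbon. Two bonds form and none breaks.

What happens to the bonds between those atoms? Draw the pyrone with alternating bonds and you find double bonds at C3-C2 and C7-C6. Each of these drops to a single bond, and C2-C7 rises to a double bond. C1-C8 goes from a triple bond to a double bond.

Now look at the right-hand end, `CC(C)(C)[C:1]1=[CH:8][C@H:6]2[CH:7]=[CH:2][C@:3]1(F)C(=O)O2`. What do you hold there? A bridged bicycle. C3 is now bonded to the fluorine, C1, C2 and the carbonyl carbon. C6 is bonded to its hydrogen, C8, C7 and the ring oxygen. These two carbons are the bridgeheads. The carbonyl carbon and the ring oxygen stay bonded to each other and form the two-atom bridge between them. The other two bridges hold the double bonds C2-C7 and C1-C8.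

At B3LYP-D3(BJ)/def2-SVP in the gas phase: electronic energies, counted from the complex of the two partners; a bond's progress is the share made of its change in Wiberg bond order between the path's two ends. The step has a barrier of 23.7 kcal/mol and a reaction energy of -31.5 kcal/mol. At the saddle point C3-C1 measures 2.51 Å (bond order 0.23) and C6-C8 measures 2.06 Å (bond order 0.41). 33%: so far, on the mean, the two forming bonds have come at the saddle point; over 234 steps of the class, computed alike, the median is 33%, and the middle eight tenths run from 31% to 35%: this step lies inside that span. These steps split at their median reaction energy, -32.0 kcal/mol: the more downhill half has its saddle points at a median of 32%, the other half at 34%: in this class the bonds have come less far at the saddle points of the more downhill steps; this step is of the less downhill half. Beside two other classes computed alike, from the most downhill on, each with its median reaction energy and the median of how far the bonds have come at its saddle points: a hydride shift from boron to carbon in the Lewis adduct of a borane and a carbonyl compound, 186 steps: -37.5 kcal/mol, 10%; this step's class, 234 steps: -32.0 kcal/mol, 33%; a 1,5-shift of an acyl group between the two oxygens of an enol ester of a 1,3-dicarbonyl compound, 192 steps: +0.3 kcal/mol, 50%. On a next step of this step's class allow for 2 points to either side of the class's median: eight of ten or more of its steps lie within that; less far the more downhill that next step is.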